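The reaction is `N#C[C@@H:4]1[O:6][CH2:2][CH2:5]1>>[CH2:2]=[CH2:5].N#C[CH:4]=[O:6]`. How high is the barrier above the reactant, and what are the lengths of the two breaking bonds, C4-C5 and C2-O6, at the transition state? The answer is wanted in the following convention.

The energies at B97-D3/def2-mSVP are electronic energies in the gas phase, each side as the set optimised it, the molecules of a side together as one complex: the energies and the saddle point come from the data set of Grambow, Pattanaik and Green, which checked that the motion of the imaginary mode fits the bonds that change and reports no path followed down from the saddle point. Ours, at B3LYP-D3(BJ)/def2-SVP on the set's geometries, are the bond orders (Wiberg, IAO basis), the IAO charges and any energy named at that level.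

Which bonds change? The reactant `N#C[C@H:4]1[CH2:5][CH2:2][O:6]1` is a ring of four atoms, O6, C2, C5 and C4, and C4 carries the cyano group. In the products C2 and C5 belong to `[CH2:2]=[CH2:5]`, while C4 and O6 belong to `N#C[CH:4]=[O:6]`. So C4-C5 breaks and C2-O6 breaks. C5-C2 rises to a double bond, and C4-O6 rises to a double bond. The four reacting atoms are the ring itself, so the transition state is a ring of four atoms.

How long should each breaking bond be there? The forecaster reasoned that a ring splitting of this kind is electronically disfavoured in one even motion, so that the two bonds would be stretched unevenly. It reasoned that a radical centre growing on C4 would be stabilised by the cyano group and the neighbouring oxygen. Stretching C2-O6 would, in the forecaster's view, leave an oxygen radical and an unstabilised primary carbon radical. It therefore expected C4-C5 to be the more stretched bond and C2-O6 the less stretched one.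

The reactant has C4-C5 at 1.55 Å in the reactant and C2-O6 at 1.46 Å. The calculation gives C4-C5 at 1.91 Å and C2-O6 at 2.15 Å at the transition state. On the carbon-carbon bond: the forecast of 2.25 Å for C4-C5 is 0.34 Å longer than the calculated value. On the carbon-oxygen bond: the forecast of 1.90 Å for C2-O6 is 0.25 Å shorter than the calculated value.

What do the bond orders show at the same point? For the pair, the bond order of C2-O6 at the transition state, 0.38, is smaller than that of C4-C5, 0.52. On each bond's share: C4-C5 has made 48% of its change in bond order at the transition state, and C2-O6 has made 60% of its change in bond order.

How high is the barrier? The forecaster expected the opening of the small ring and the cyano group to ease the step. It thought that the disfavoured motion would nevertheless keep the cost large.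

The calculation gives a barrier of 57.3 kcal/mol above the reactant. On this energy: the blind forecast of 60.0 kcal/mol for the barrier lies 2.7 kcal/mol over the calculated value. The two sides differ by a reaction energy of 6.4 kcal/mol. For the back reaction the calculation gives a reverse barrier above the products' complex that comes to 51.0 kcal/mol.

In short: a barrier of 57.3 kcal/mol above the reactant at B97-D3/def2-mSVP; C4-C5 at 1.91 Å and C2-O6 at 2.15 Å at the transition state. A second calculation, at the more reliable ωB97M-V/def2-TZVP//B3LYP-D3(BJ)/def2-SVP, gives this step a forward barrier of 68.9 kcal/mol and a reaction energy of +12.8 kcal/mol.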